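In `C[C:4]#[N+:2][N-:8]/[C:1](C)=[N:7]/c1ccc(Cl)cc1>>C[c:4]1[n:2][n:8][c:1](C)[n:7]1-c1ccc(Cl)cc1`, no atom pair comes apart, and the one bond that has to be made is C4-N7. The step drawn here, read from left to right, is a ring closure of an N-imidoyl nitrile imine to a 4H-1,2,4-triazole. The reactant is an open chain. Its nitrile carbon C4 carries a methyl group and is joined by a triple bond to N2, which bears a formal positive charge; N2 is bonded to N8, which bears a formal negative charge. N8 is attached to the imidoyl carbon C1, which carries a second methyl group and is joined by a double bond to N7. N7 carries a phenyl ring with a chlorine para to the nitrogen. The product is a five-membered ring with no formal charges, in which N7 stands between C1 and C4. The new bond C4-N7 closes this ring. In the Kekulé drawing of the product, N8-C1 rises to a double bond and C1-N7 drops to a single bond, while C4-N2, triple in the reactant, is double. By reaction energy is meant the difference between the reactant and the product, each at its lowest located minimum; all energies are electronic energies in the gas phase; only the level of the energy changes: the geometries are those of B3LYP-D3(BJ)/def2-SVP. This step's reaction energy reads -53.7 kcal/mol at M06-2X/def2-TZVP and -58.0 kcal/mol at ωB97M-V/def2-TZVP; that is a shift of -4.3 kcal/mol. In this class, with 33 steps counted, the median shift is -3.8 kcal/mol, with eight of ten between -4.3 kcal/mol and -3.4 kcal/mol; among those counted, this step lies at the lower end of that span. On a further step of the class, the estimate of the reaction energy at ωB97M-V/def2-TZVP is the value at M06-2X/def2-TZVP less 3.8 kcal/mol; the margin is 0.5 kcal/mol (how far the span above reaches from its median); what the margin covers is the shift's spread among the counted steps, not the error of either level. This step by the rule: -53.7 kcal/mol less 3.8 kcal/mol comes to -57.5 kcal/mol; the calculation at ωB97M-V/def2-TZVP has -58.0 kcal/mol, a gap of 0.5 kcal/mol, inside the margin.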